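How high is the barrier when a piperidine ring, tied through its nitrogen to a furanone, moves out of its starting shape? The case for discussion is the following compound: `C(C)OC(=O)[C:6]1=[C:2]([N:4]2[CH2:3][CH2:9][CH:1]([CH2:5][CH2:8]2)[OH:7])O/C(=C\c2c3cccnc3[nH]c2)C1=O`. A neural network potential named OrbMol v2 provided both geometries and energies. At the centre of the drawing stands the furanone ring. Its oxygen joins C2, C2 carries a double bond to C6, C6 holds an ethyl ester, and the ketone carbon comes next. The remaining ring carbon, beside the ring oxygen, bears a double bond to a methine carbon, and that carbon leads to an azaindole group, attached through its pyrrole ring. C2 also bonds to N4, the nitrogen of the saturated ring. That ring runs C8-C5-C1-C9-C3-N4 and closes through the bond between N4 and C8. C1, across the ring from N4, carries the hydroxyl group, whose oxygen is O7. What happens here is a piperidine ring passing out of its chair. The moving atoms are those ring members, while the furanone, the ester and the azaindole lie beyond the C2-N4 bond.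

The drawing leaves several matters open. Does the hydroxyl group on C1 stand axial or equatorial at the start? Is that chair the lower of the two? Into what form does the ring go? Does N4 stay flat or turn pyramidal along the way, and does the link to C2 twist? O7 on C1 is axial in the starting chair. Whether this chair is the lower of the two was not computed. A chair stands at the start and a boat-like form at the end. In the chair the total of the bond angles around N4 is about 360°, at the top 360°, in the boat-like form about 360°. The departure from flat about C2-N4 measures about 5° at the top.

The energies complete the account. The potential stands in for ωB97M-V with def2-TZVPD. Their terms are these. Numbers mean gas-phase electronic energy, counted from the starting minimum. The motion carries a barrier of 7.0 kcal/mol. The path was followed from one starting conformer. The end lies 4.5 kcal/mol above the start. The same profile gives 2.5 kcal/mol for the reverse step. The other chair lies beyond this step and was not calculated.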